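Which bonds have to be broken and which have to be made in the step `COC(=O)[C:10]1=[C:8](c2ccccn2)[N:4](C)[C:7](=[O:6])[C:5]1=[O:9]>>COC(=O)[C:10](/[C:8](c1ccccn1)=[N:4]/C)=[C:5]=[O:9].[C-:7]#[O+:6]`?

The step drawn here, read from left to right, is a loss of carbon monoxide from a pyrrole-2,3-dione to an imidoylketene.

Two bonds have to break, N4-C7 and C7-C5, and both of them end at C7. No bond forms between atoms that were apart; every other change is a change of bond order between neighbours that stay bonded.

Let us read the reactant slowly. It carries one ring of five atoms: C10, C8, N4, C7 and C5, with C5 bonded back to C10. C10 and C8 are joined by a double bond. C10 bears a methyl ester group outside the ring. C8 bears a pyridine ring, attached through the carbon next to the pyridine nitrogen. N4 bears a methyl group and is bonded to C8 and C7. C7 and C5 are neighbouring carbonyl carbons: C7 has a double bond to O6, and C5 has a double bond to O9.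

Now take the two breaks. With N4-C7 and C7-C5 gone, the ring is open, and C7 departs with O6 as carbon monoxide, drawn with a triple bond between them, a formal negative charge on C7 and a formal positive charge on O6.

In the other product, N4-C8 rises to a double bond, C10-C8 drops to a single bond, and C5-C10 rises to a double bond. C5 now bears two double bonds, one to C10 and one to O9, which is the ketene unit, and N4 is an imine nitrogen bearing its methyl group.

Both barriers are electronic energies in the gas phase, counted from the reactant at its lowest located minimum, on geometries from B3LYP-D3(BJ)/def2-SVP. This step's barrier is 46.7 kcal/mol at B3LYP-D3(BJ)/def2-SVP and 41.4 kcal/mol at B3LYP-D3(BJ)/def2-TZVP: it moves by -5.3 kcal/mol. Over 84 steps of the class, computed alike, that change has a median of -4.9 kcal/mol; its middle eight tenths run from -5.8 kcal/mol to -4.6 kcal/mol: this step lies inside that span. What to allow for on a next step of this class computed alike: 0.9 kcal/mol around the barrier at B3LYP-D3(BJ)/def2-SVP with the class's median added, as in eight of ten or more of these steps. Tried on this step: 41.8 kcal/mol expected, 41.4 kcal/mol found at B3LYP-D3(BJ)/def2-TZVP: off by 0.4 kcal/mol, inside the allowance.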